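In `C[C:6]1=[C:8](Br)[C@@H:5]2[O:2][C:10](=O)[C@@:11]1(Cl)[CH:7]=[CH:9]2>>O=[C:10]=[O:2].C[c:6]1[c:11](Cl)[cH:7][cH:9][cH:5][c:8]1Br` two bonds have to break: C11-C10 and C5-O2. I read the rest off the drawing. The reactant is a six-membered carbon ring with a bridge across it: C11 is joined to C10, C10 to O2, and O2 to C5. Cut both ends of that bridge and C10 and O2 leave as carbon dioxide. The six ring carbons stay behind as a benzene ring. That is the chloro member.

The second member is `C[C:6]1=[C:8](Br)[C@@H:5]2[O:2][C:10](=O)[C@@:11]1(C(F)(F)F)[CH:7]=[CH:9]2`. I compare the two drawings and find one change: the trifluoromethyl group stands where the chlorine stood, on C11. That puts the change on a reacting atom, at one end of C11-C10. C7 and C9 stand between C11 and C5 on one side of the ring. The bromine and the methyl group stay where they were.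

I have three questions. What does the swap do to the barrier? What do the two breaking bonds look like at each transition state? Where does each member end?

I start with the barrier. Unless something else is named, an energy here is an electronic energy at ωB97M-V/def2-TZVP on geometries from B3LYP-D3(BJ)/def2-SVP in the gas phase, and a barrier is counted from the reactant at its lowest located minimum. In the calculation, from the chloro member to the trifluoromethyl member the barrier in electronic energy above the reactant at its lowest located minimum at ωB97M-V/def2-TZVP//B3LYP-D3(BJ)/def2-SVP in the gas phase goes up by 1.5 kcal/mol, from 19.2 kcal/mol to 20.7 kcal/mol.

Now I look at each transition state. The bond orders are of Wiberg's kind, in the IAO basis, at B3LYP-D3(BJ)/def2-SVP. The bond to ask about is C11-C10, on the changed atom itself. Then comes C5-O2. How far has each come in each member, and how evenly do they move? For these two bonds, the two members are about the same in the mean share of their change in bond order that the two breaking bonds have made, the share of its change in bond order that C11-C10 has made, the share of its change in bond order that C5-O2 has made and the synchronicity, all at the transition state.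

I stay with the trifluoromethyl member for a moment. Which of its two breaking bonds is further along? At the transition state of the trifluoromethyl member, C11-C10 is less advanced than C5-O2. And where on the path does the saddle point stand? The transition state is central in both members.

Now the far end of the step. I take carbon dioxide and `Cc1c(Cl)cccc1Br` on one side, carbon dioxide and `Cc1c(Br)cccc1C(F)(F)F` on the other. The reaction energy in electronic energy between the separate, relaxed molecules of the two sides at ωB97M-V/def2-TZVP//B3LYP-D3(BJ)/def2-SVP in the gas phase for the chloro member, -46.2 kcal/mol, is lower than that for the trifluoromethyl member, -44.6 kcal/mol.

One more look, at the level that produced the geometries. Computed there, the barrier in electronic energy above the reactant at its lowest located minimum at B3LYP-D3(BJ)/def2-SVP in the gas phase for the trifluoromethyl member, 15.9 kcal/mol, is higher than that for the chloro member, 14.6 kcal/mol.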